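Look at the two rings as drawn, `CC(C)(C)[CH:5]1[CH2:4][C:9](=O)[CH2:7]1` and `O=[C:9]1[CH2:4][CH:5](Br)[CH2:7]1`. Each molecule is a ketone built on a four-membered ring. The carbonyl carbon C9 has a methylene on either side, C4 and C7, and both of these are joined to C5 across the ring. What differs between the two molecules? Only the group on C5: a tert-butyl group in one, a bromine atom in the other. And where does that group sit relative to the reacting atoms? Directly on one of them. Take the tert-butyl case, `CC(C)(C)[C@@H:5]1[CH2:4][C:9](=O)[CH2:7]1>>CC(C)(C)[CH:5]=[CH2:7].O=[C:9]=[CH2:4]`, and you see the ring fall apart into two pieces. C4-C5 breaks and C7-C9 breaks. C4 and C9 leave as ketene, while C5 and C7 leave as the alkene that carries the group.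

What would you guess from the structures alone? The forecaster reasoned that C5 would turn into an electron-deficient trigonal centre as the ring opens. It expected the tert-butyl group to feed electron density into that centre. It expected bromine to withdraw density on balance. The forecaster concluded that the tert-butyl member would have the lower barrier. It also put a figure on the gap, and it reasoned that the group would act at only one of the two breaking bonds.

The level is ωB97M-V/def2-TZVP//B3LYP-D3(BJ)/def2-SVP in the gas phase and the energies are given in electronic energy, unless something else is named; a barrier is counted from the reactant at its lowest located minimum. The blind forecast that the tert-butyl member would have the lower barrier holds: the barrier in electronic energy above the reactant at its lowest located minimum at ωB97M-V/def2-TZVP//B3LYP-D3(BJ)/def2-SVP in the gas phase for the tert-butyl member, 55.3 kcal/mol, is lower than that for the bromo member, 60.7 kcal/mol. On the size of the effect, the blind forecast of 2.5 kcal/mol for the gap by which the tert-butyl member would lie below the other, both barriers taken in electronic energy above the reactant at its lowest located minimum at ωB97M-V/def2-TZVP//B3LYP-D3(BJ)/def2-SVP in the gas phase, came out 2.9 kcal/mol too small. Hold on to the difference itself: the barrier in electronic energy above the reactant at its lowest located minimum at ωB97M-V/def2-TZVP//B3LYP-D3(BJ)/def2-SVP in the gas phase of the tert-butyl member lies 5.4 kcal/mol below that of the bromo member.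

Now open up the transition states. The group stands on C5. The bonds to ask about are C4-C5, which holds C5 itself, and then C7-C9, the other bond that breaks. How long are they? C4-C5 at the transition state of the tert-butyl member, 2.61 Å, is longer than C7-C9, 1.73 Å. Beside it, C4-C5 at the transition state of the bromo member, 2.63 Å, is longer than C7-C9, 1.71 Å.

How far has each bond come? Bond orders are Wiberg bond orders in the IAO basis, at B3LYP-D3(BJ)/def2-SVP. At the transition state of the tert-butyl member, C7-C9 is less advanced than C4-C5, and at the transition state of the bromo member, C4-C5 is further along than C7-C9. Set side by side, the two members are about the same in the C4-C5 distance, the C7-C9 distance, the share of its change in bond order that C4-C5 has made and the share of its change in bond order that C7-C9 has made, all at the transition state. And the position along the path? The transition state is central in both members.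

Where does the step end? The reaction energy in electronic energy between the separate, relaxed molecules of the two sides at ωB97M-V/def2-TZVP//B3LYP-D3(BJ)/def2-SVP in the gas phase for the bromo member, 27.3 kcal/mol, and that for the tert-butyl member, 26.6 kcal/mol, are about the same.

How far does the effect hang on the method? You can judge that yourself: the barrier in electronic energy above the reactant at its lowest located minimum at B3LYP-D3(BJ)/def2-SVP in the gas phase for the bromo member, 53.8 kcal/mol, is higher than that for the tert-butyl member, 50.4 kcal/mol.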